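`COC(OC)/[CH:7]=[CH:4]\C.C[C:1](=[O:10])[O:8][OH:9]`

Take a look at the two partners, and begin with what is drawn. C4 carries a methyl group, C7 carries a carbon with two methoxy groups on it, and C4 and C7 share the double bond. In the other partner, O9 holds H9 and is joined to O8, O8 is joined to C1, and C1 holds the carbonyl oxygen O10 and a methyl group. Here is the step as drawn: `COC(OC)/[CH:7]=[CH:4]\C.C[C:1](=[O:10])[O:8][OH:9]>>COC(OC)[C@H:7]1[C@@H:4](C)[O:9]1.C[C:1]([OH:10])=[O:8]`. The step drawn here, read from left to right, is an epoxidation of an alkene by a peracid (the Prilezhaev reaction).

What must change? You can read it off the two sides. C4-O9 and C7-O9 form, O9-O8 breaks, O9-H9 breaks and H9-O10 forms. On the acid side O8-C1 rises to a double bond and C1-O10 drops to a single bond, and C4-C7 drops to a single bond.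

What would you forecast from this alone? The forecaster reasoned that all these changes belong to one event through a single transition state, so the path would run in one stage. The forecaster judged that O9-O8 would change before C7-O9. The transition state should be early, with a geometry close to the reactants. The forecaster reasoned that the two oxygens on the carbon beside C7 would draw electron density away from the alkene. The barrier should therefore lie a bit above that of a plain dialkyl alkene, and it should stay well under that of an electron-poor one.

Now open the calculation. Unless something else is named, barriers are counted from the complex of the two partners and given in electronic energy, in the gas phase, at B3LYP-D3(BJ)/def2-SVP. By bond order is meant the Wiberg bond order in the IAO basis, by charge the IAO charge.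

Keep your eye on O9 and its neighbours: at 26% of the stretch of the path in which the bonds change, the electronic energy at B3LYP-D3(BJ)/def2-SVP in the gas phase is 19.9 kcal/mol above the complex of the two partners, with C4-O9 at 2.20 Å (bond order 0.18), C7-O9 at 2.22 Å (0.18), H9-O10 at 1.71 Å (0.11), O9-H9 at 1.01 Å (0.73), O9-O8 at 1.71 Å (0.68). Do C4-O9 and C7-O9 change as a pair, or one after the other? Along the path C7-O9 and C4-O9 change together. And H9, travelling from O9 to O10? Along the path H9-O10 and O9-H9 change together, and along the path C7-O9 changes before H9-O10. Concerning the sequence, the blind forecast that O9-O8 would change before C7-O9 along the path has the numbers leaning for it: the bond orders above put O9-O8 ahead, though it does not lead by enough on every measure for a firm call. The forecast that the path would run in one stage holds: along the path the bonds change in one stage.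

Where does the transition state lie? The transition state lies at 42% of the stretch of the path in which the bonds change. The blind forecast that the transition state would be early holds: at the transition state the several forming and breaking bonds stand, on average, at 29% of their change in bond order; under 40% counts as early and over 60% as late, so it is early; the per cent of the stretch measures something else, the place on the way.

How high is that transition state? The calculation gives a 29.5 kcal/mol barrier above the complex of the two partners, in electronic energy at ωB97M-V/def2-TZVP//B3LYP-D3(BJ)/def2-SVP in the gas phase. Beside it stands a 22.2 kcal/mol barrier above the complex of the two partners, in electronic energy at B3LYP-D3(BJ)/def2-SVP in the gas phase. The blind forecast of 15.0 kcal/mol for the barrier in electronic energy above the complex of the two partners at B3LYP-D3(BJ)/def2-SVP in the gas phase turned out 7.2 kcal/mol too low.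

Now look at H9 and O8 once more: at 99% of the stretch of the path in which the bonds change, the electronic energy at B3LYP-D3(BJ)/def2-SVP in the gas phase is 29.5 kcal/mol below the complex of the two partners, with C4-O9 at 1.57 Å (bond order 0.85), C7-O9 at 1.57 Å (0.87), H9-O10 at 1.00 Å (0.70), O9-H9 at 1.65 Å (0.14), O9-O8 at 2.33 Å (0.02). The path goes on beyond the point at 99% of that stretch: the energy there is still 23.4 kcal/mol above the minimum at the product end of the path. Next comes a reaction energy that comes to -52.9 kcal/mol between the minima at the two ends of the path, in electronic energy at B3LYP-D3(BJ)/def2-SVP in the gas phase.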